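I begin with the drawing. The amino member is `C#[C:5]/[C:7]([NH2:4])=[N:8]/N` and the hydrogen member is `[H]/[N:8]=[C:7](\[NH2:4])[C:5]#C`. In both, C7 carries an amino group through N4, an ethynyl group through C5, and a double bond to N8. The one change sits on N8: an amino group in one member, a hydrogen in the other. I commit to that as the place to watch. N8 is a reacting atom, and the group stands directly on it.

I write out the step: `C#[C:5]/[C:7](=[N:8]/N)[NH2:4]>>C#[C:5][N:8](N)[C-:7]=[NH2+:4]`. N8-C5 forms. C7-C5 breaks. The ethynyl group moves from C7 to N8. Three of the four labelled atoms form a ring at the transition state.

I set down the reasoning of the forecaster. The forecaster reasoned that an amino group on N8 would add a second donor to the carbon-nitrogen double bond. It reasoned that this would stabilise the reactant and put extra density on C7. The forecaster thought that this density would make the negative charge developing at C7 less welcome. It argued that the amino group would also weaken the nucleophilicity of the lone pair on N8. The forecaster judged that the hydrogen member would have none of these penalties. The forecaster expected the hydrogen member to have the lower barrier, and it guessed a size for the gap.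

Barriers are counted from the minimum at the reactant end of the path; unless something else is named they are given in electronic energy, in the gas phase, at ωB97M-V/def2-TZVP//B3LYP-D3(BJ)/def2-SVP. The blind forecast that the hydrogen member would have the lower barrier does not hold: the barrier in electronic energy above the minimum at the reactant end of the path at ωB97M-V/def2-TZVP//B3LYP-D3(BJ)/def2-SVP in the gas phase for the amino member, 76.3 kcal/mol, is lower than that for the hydrogen member, 80.0 kcal/mol. On the size of the gap, the blind forecast of 4.0 kcal/mol for the gap by which the hydrogen member would lie below the other, both barriers taken in electronic energy above the minimum at the reactant end of the path at ωB97M-V/def2-TZVP//B3LYP-D3(BJ)/def2-SVP in the gas phase, came out 7.7 kcal/mol too large. In the calculation, the barrier in electronic energy above the minimum at the reactant end of the path at ωB97M-V/def2-TZVP//B3LYP-D3(BJ)/def2-SVP in the gas phase of the amino member lies 3.7 kcal/mol below that of the hydrogen member.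

I turn to the transition states. The charges are IAO charges and the bond orders are of Wiberg's kind, in the IAO basis, at B3LYP-D3(BJ)/def2-SVP. The bond at the changed atom is N8-C5, and I ask about it now. The two members are about the same in the N8-C5 distance and the charge on C5, all at the transition state.

How far has each bond come in each structure? At the transition state of the hydrogen member, C7-C5 is less advanced than N8-C5. I move to the other member. At the transition state of the amino member, N8-C5 is further along than C7-C5. And the length of the breaking bond? C7-C5 at the transition state of the hydrogen member, 1.53 Å, is shorter than that bond at the transition state of the amino member, 1.58 Å. Where on the path do these structures sit? The transition state is central in both members.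

Where does the step end? Both products are drawn with a negative charge on C7 and a positive charge on N4. The reaction energy in electronic energy between the minima at the two ends of the path at ωB97M-V/def2-TZVP//B3LYP-D3(BJ)/def2-SVP in the gas phase for the amino member, 33.0 kcal/mol, is higher than that for the hydrogen member, 30.9 kcal/mol.

Now the charges on the reacting atoms. N8 carries the change. The charge on N8 at the transition state of the amino member, -0.09 e, is more positive than that at the transition state of the hydrogen member, -0.31 e. C7 is the atom that gives up the ethynyl group, and I read its charge next. The charge on C7 at the transition state of the amino member, 0.09 e, is more negative than that at the transition state of the hydrogen member, 0.14 e.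

Does the charge on C7 at the transition state go along with the barrier in this pair?

In this pair the lower barrier in electronic energy above the minimum at the reactant end of the path at ωB97M-V/def2-TZVP//B3LYP-D3(BJ)/def2-SVP in the gas phase goes with the less positive charge on C7 at the transition state.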